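The bonds to be made and broken between the labelled atoms can be read from the reaction as drawn: `CC(=O)O[C:7]1=[C:9](C)[N:3](C)[C:6](=[O:4])[C:2]1=[O:1]>>CC(=O)O[C:7](/[C:9](C)=[N:3]/C)=[C:2]=[O:1].[C-:6]#[O+:4]`. As drawn, from left to right, this step is a loss of carbon monoxide from a pyrrole-2,3-dione to an imidoylketene. The reactant `CC(=O)O[C:7]1=[C:9](C)[N:3](C)[C:6](=[O:4])[C:2]1=[O:1]` is a five-membered ring built from C7, C9, N3, C6 and C2. Going round it, C7 is double-bonded to C9, C9 is bonded to N3, N3 to C6, C6 to C2, and C2 back to C7. C6 carries O4 as a carbonyl oxygen and C2 carries O1 as a carbonyl oxygen, and these two carbonyl carbons are directly bonded to each other. N3 bears a methyl group and joins C9 to the carbonyl carbon C6, and N3-C6 is an amide bond. C9 bears a further methyl group. C7 bears an acetoxy group, attached through its ester oxygen.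

Two bonds break, N3-C6 and C6-C2, and both are ring bonds at C6. No bond forms between atoms that are unconnected in the reactant. C6 departs with O4 as `[C-:6]#[O+:4]`, in which C6-O4 rises to a triple bond, and this small molecule is drawn with a formal negative charge on C6 and a formal positive charge on O4. The other atoms make up the open chain `C/[N:3]=[C:9](\C)[C:7](=[C:2]=[O:1])OC(C)=O`. In this chain N3-C9 rises to a double bond. N3, still bearing its methyl group, is now an imine nitrogen, and C9 keeps its methyl group. C7-C9 drops to a single bond. C2-C7 rises to a double bond. C7 keeps the acetoxy group and is now the substituted end of the ketene unit, in which C7, C2 and O1 stand in a row. O1 is drawn double-bonded to C2 on both sides of the reaction, as a ring carbonyl oxygen in the reactant and as the ketene oxygen in the product. Read along the chain, the double bond drawn between C7 and C9 in the ring is replaced by two double bonds, one on each side of that pair of atoms: N3-C9 and C2-C7.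

How far a bond has come means the share that it has made of its change in Wiberg bond order between the path's two ends; energies are electronic, at B3LYP-D3(BJ)/def2-SVP, in the gas phase, counted from the minimum at the reactant end of the path. The step has a barrier of 51.3 kcal/mol and a reaction energy of +44.6 kcal/mol. At the saddle point N3-C6 measures 2.20 Å (bond order 0.25) and C6-C2 measures 2.43 Å (bond order 0.16). At the saddle point the two breaking bonds have come 81% of their way on the mean; its class, 49 steps computed alike, has a median of 75%, with eight of ten from 71% to 78%: this step lies over the upper end of that span. These steps split at their median reaction energy, +39.7 kcal/mol: the less uphill half has its saddle points at a median of 73%, the other half at 75%: in this class the bonds have come less far at the saddle points of the less uphill steps; this step is of the more uphill half. Taken class by class, 87 classes computed alike: the classes' saddle points lie at a median of 27% in the third with the most downhill median reaction energies (-107.9 kcal/mol to -31.5 kcal/mol), 39% in the middle third, 51% in the third at the uphill end (-9.5 kcal/mol to +39.7 kcal/mol); this step's class, at +39.7 kcal/mol, belongs to the last third; for related steps textbooks know this direction, the more downhill the earlier the saddle point, as the Hammond postulate. B3LYP-D3(BJ)/def2-SVP puts this step's reaction energy too high: on the same geometries ωB97M-V/def2-TZVP gives +36.9 kcal/mol. At ωB97M-V/def2-TZVP the median reaction energy for this step's class would be about +31 kcal/mol in place of +39.7 kcal/mol.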